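The ring of atoms in which the bonds change can be read from the reaction as drawn: `CO[C:1]([C:6](C)=[CH2:5])=[CH2:7].c1coc([CH:4]=[O:9])n1>>CO[C:1]1=[C:6](C)[CH2:5][O:9][C@H:4](c2ncco2)[CH2:7]1`. As drawn, from left to right, this step is a hetero-Diels-Alder reaction of a diene with a heterodienophile. C5 and C7 are the two methylene ends of the diene, C4 is the aldehyde carbon and O9 is its oxygen. C7 is joined to C1 and C5 to C6, so the chain C7, C1, C6, C5 supplies four atoms of the new ring, and C4 with O9 supplies the other two. Two bonds form, C7-C4 and C5-O9. In the same step C1-C6 rises to a double bond, while C7-C1, C6-C5 and C4-O9 each drop to a single bond. The methoxy group stays on C1, the methyl group stays on C6, and C4 carries an oxazole ring. The product is a six-membered ring with O9 between C5 and C4. At the saddle point the reacting atoms form a ring of six atoms, and the transition state is exo.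

The saddle point and the minima on both sides were optimised at B3LYP-D3(BJ)/def2-SVP, and each further level is a single point on those geometries. How high is the barrier at the level of the geometry, what reaction energy goes with it, and how far do these numbers differ at the other levels? What follows is electronic energy at B3LYP-D3(BJ)/def2-SVP in the gas phase, with each barrier counted from the separated molecules, wherever nothing else is named. The step from the two reactants to the saddle point carries a barrier that comes to 17.0 kcal/mol above the separated molecules, in electronic energy at B3LYP-D3(BJ)/def2-SVP in the gas phase. For the ring closed in the product, the calculation finds a reaction energy of -25.0 kcal/mol between the separate, relaxed molecules of the two sides, in electronic energy at B3LYP-D3(BJ)/def2-SVP in the gas phase.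

The first single point keeps the basis set of the geometry's level and changes the functional. What barrier does that level assign to this saddle point? The answer is a barrier that comes to 14.5 kcal/mol above the separated molecules, in electronic energy at PBE0-D3(BJ)/def2-SVP//B3LYP-D3(BJ)/def2-SVP in the gas phase. In electronic energy in the gas phase, the change from B3LYP-D3(BJ)/def2-SVP to PBE0-D3(BJ)/def2-SVP//B3LYP-D3(BJ)/def2-SVP lowers the barrier, counted from the separated molecules, by 2.5 kcal/mol. The two ends of the step are then separated by a reaction energy of -33.9 kcal/mol between the separate, relaxed molecules of the two sides, in electronic energy at PBE0-D3(BJ)/def2-SVP//B3LYP-D3(BJ)/def2-SVP in the gas phase.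

The two remaining levels differ from the geometry's own in both functional and basis set. Which barrier and which reaction energy belong to each of them? One of the two assigns this saddle point a barrier that comes to 21.6 kcal/mol above the separated molecules, in electronic energy at ωB97M-V/def2-TZVP//B3LYP-D3(BJ)/def2-SVP in the gas phase. Its value for the whole step is a reaction energy of -25.8 kcal/mol between the separate, relaxed molecules of the two sides, in electronic energy at ωB97M-V/def2-TZVP//B3LYP-D3(BJ)/def2-SVP in the gas phase. In electronic energy in the gas phase, the change from B3LYP-D3(BJ)/def2-SVP to ωB97M-V/def2-TZVP//B3LYP-D3(BJ)/def2-SVP raises the barrier, counted from the separated molecules, by 4.6 kcal/mol. The final single point on the saddle point yields a barrier that comes to 21.4 kcal/mol above the separated molecules, in electronic energy at ωB97X-D/6-311+G(d,p)//B3LYP-D3(BJ)/def2-SVP in the gas phase. For the ring in the product it yields a reaction energy of -25.1 kcal/mol between the separate, relaxed molecules of the two sides, in electronic energy at ωB97X-D/6-311+G(d,p)//B3LYP-D3(BJ)/def2-SVP in the gas phase. In electronic energy in the gas phase, the change from B3LYP-D3(BJ)/def2-SVP to ωB97X-D/6-311+G(d,p)//B3LYP-D3(BJ)/def2-SVP raises the barrier, counted from the separated molecules, by 4.4 kcal/mol.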